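Here is your molecule: `FC(F)(F)c1ccc(NC(c2[cH:5][c:4](-[c:6]3[c:10](ccc[c:9]3[O:1]C)[O:7]C)[c:3]([O:8]C)cc2)=O)cc1`

Begin at the trifluoromethyl group, cross the anilide ring and the amide, and you reach the ring that carries C5 and C4, where the bond C4-C6 leads into the ring with the methoxy groups. What does that bond do? The motion is a rotation about the bond that joins two aromatic rings, by way of the flat form. What sits around it? Around C4-C6, C10 bears a methoxy group, C9 bears a methoxy group, C3 bears a methoxy group and C5 bears a hydrogen. Which atoms meet on the way? Going through the plane brings C3 past C9 and C5 past C10. OrbMol v2 (a neural network potential) yielded both energies and geometries.

Seeing only the drawing, the forecaster called this a tri-ortho biaryl and set the amide and the trifluoromethyl anilide aside as too far from the axis to matter much, apart from a slight electronic pull on the ring bearing C5. At the start, the forecaster pictured the rings well twisted, as the ortho groups crowded any flatter form and conjugation across the bond gained little. The small hydrogen on C5 seemed to let the rings lean somewhat away from a true right angle. In the flat form, the forecaster judged the oxygen on C3 pressed against the oxygen on C9 to be the worst contact, as lone-pair repulsion added to the crowding, with H5 against the oxygen on C10 a milder clash. Each methoxy could swing its methyl outward, the central bond could stretch and the rings could buckle, and these relaxations seemed to hold the barrier well below that of a comparable system with methyl groups. The contact between the oxygens still looked dominant, and on that reasoning the forecaster committed to a figure.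

The potential imitates ωB97M-V with def2-TZVPD. What does the calculation find for the turn? The twist about C4-C6 passes from about 70° in the first minimum to 8° in the transition structure and to about 70° in the second minimum. The guess of 72° for the twist at the start was about 2° too wide. The torsion C3-C4-C6-C10 is 176° at the saddle. And the contacts in the flat form? Where C3 passes C9, O8···O1 closes to 2.41 Å at the transition state, and on the edge where C5 faces C10, the closest contact at the transition state is H5···O7 at 1.95 Å. At the transition state the angle C3-C4-C6 comes to 130°; it is 120° in the first minimum and 120° in the second minimum. C4-C6 goes from 1.49 Å through 1.52 Å at the transition state to 1.49 Å. How much energy does the passage take? The scale is gas-phase electronic energy, from the starting minimum. The turn demands a 28.9 kcal/mol barrier. One starting conformer underlies the barrier. The guess for the barrier, 14.0 kcal/mol, lay 14.9 kcal/mol too low. The end lies at 0.1 kcal/mol against the start, which counts as level. A turn in the opposite sense is equivalent in the drawing, as one ring is symmetric about the axis, and was not computed.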